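Where on its path does the saddle point of the step `N#CC[C:4]#[N+:8][S-:7].CC(=O)O[CH:9]=[C:6](C)C>>CC(=O)O[C@@H:9]1[S:7][N:8]=[C:4](CC#N)[C:6]1(C)C` lie, and where does that place the step among others of its class?

Two bonds have to be made, C4-C6 and S7-C9. None breaks outright: C4-N8 drops from a triple to a double bond, and C6-C9 drops from a double to a single bond. The partners are the nitrile sulfide `N#CCC#[N+][S-]` and the alkene `CC(=O)OC=C(C)C`, and the product is `CC(=O)O[C@@H]1SN=C(CC#N)C1(C)C`. As drawn, from left to right, this step is a 1,3-dipolar cycloaddition of a nitrile sulfide to an alkene.

Take the nitrile sulfide. Its reacting atoms are C4, N8 and S7, in that row. C4 is joined to N8 by a triple bond, and the drawn formal charges are plus on N8 and minus on S7. Besides N8, C4 carries a methylene group, and that methylene group carries a cyano group, which stays untouched in this step.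

Take the alkene. C9 and C6 are its two double-bonded carbons. C9 bears one hydrogen and the oxygen of an acetate group, whose carbonyl stays untouched. C6 bears two methyl groups and no hydrogen. The two alkene carbons thus carry different groups, and the drawing pairs them in one way: C4 binds C6, the carbon with the two methyl groups, and S7 binds C9, the carbon with the acetate oxygen.

The product has a five-membered ring of one sulfur, one nitrogen and three carbons. Going round it from sulfur, the atoms are S7, N8, C4, C6, C9, and back to S7. As drawn, it carries no formal charges. N8 is now doubly bonded to C4 and singly bonded to S7. C4 keeps its cyanomethyl group. C6 now has four carbon neighbours: its two methyl groups, C4 and C9. C9 has its hydrogen, the acetate oxygen, S7 and C6, and it is drawn as a stereocentre of one configuration.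

All four bond changes belong to the same step. How far have C4-C6 and S7-C9 come at its saddle point?

How far a bond has come means the share that it has made of its change in Wiberg bond order between the path's two ends; energies are electronic, at B3LYP-D3(BJ)/def2-SVP, in the gas phase, counted from the complex of the two partners. 14.1 kcal/mol up to the saddle point, -38.9 kcal/mol from end to end of the path. The saddle point in numbers: C4-C6 2.27 Å (bond order 0.27) and S7-C9 2.83 Å (bond order 0.22). The 410 steps of its class, computed alike, have a median of 27% for how far the two forming bonds have come at the saddle point, and eight of ten lie between 22% and 32%; here it is 26% on the mean: this step lies inside that span. Up to a reaction energy of -33.6 kcal/mol, their median, these steps make up the more downhill half, with saddle points at a median of 26%; the other half at 29%: in this class the bonds have come less far at the saddle points of the more downhill steps; this step is of the more downhill half. The 87 classes computed alike, cut in three by their median reaction energies: in the most downhill third (-107.9 kcal/mol to -31.5 kcal/mol) the classes' saddle points lie at a median of 27%, in the middle third at 39%, in the third at the uphill end (-9.5 kcal/mol to +39.7 kcal/mol) at 51%; this step's class, at -33.6 kcal/mol, is of the first third; for related steps textbooks know this direction, the more downhill the earlier the saddle point, as the Hammond postulate. In this step's class the bonds have come within 5 points of the class's median in eight of ten or more of the steps: so much to allow for on a next step of the class; less far the more downhill that next step is. This step's reaction energy is better taken from ωB97M-V/def2-TZVP, which on the same geometries gives -50.7 kcal/mol. At ωB97M-V/def2-TZVP the median reaction energy for this step's class would be about -44 kcal/mol in place of -33.6 kcal/mol.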